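`NN[C:8](=O)[C:9](=[CH2:3])[NH2:1]`

Three atoms make up the ring in which the bonds change at the saddle point: C8, C9 and C3. In the reactant `NN[C:8](=O)[C:9](=[CH2:3])[NH2:1]` the carbonyl carbon C8 is bonded to C9, and C9 carries both the methylene end C3 and the amino nitrogen N1.

What has to happen to reach `NN[C:8](=O)[CH2:3][C-:9]=[NH2+:1]`? The carbonyl group moves from one carbon to its neighbour. C8-C9 breaks and C8-C3 forms. In the drawn structures C9-C3 drops to a single bond and C9-N1 rises to a double bond. The product is drawn with a negative formal charge on C9, which keeps only two neighbours, and a positive formal charge on N1. The hydrazide part stays attached to C8 throughout.

On which footing are the energies given? The saddle point and the minima on both sides of it were optimised at B3LYP-D3(BJ)/def2-SVP; the two further levels are single points on those geometries. For the convention, what follows is electronic energy at B3LYP-D3(BJ)/def2-SVP in the gas phase wherever nothing else is named, with each barrier counted from the minimum at the reactant end of the path.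

How high is the climb at the geometry's own level? For the migration of the carbonyl group the calculation gives a barrier of 65.3 kcal/mol in electronic energy above the minimum at the reactant end of the path at B3LYP-D3(BJ)/def2-SVP in the gas phase.

What does the next functional, with its own basis set, make of the same saddle point? There the calculation gives a barrier of 65.3 kcal/mol in electronic energy above the minimum at the reactant end of the path at M06-2X/def2-TZVP//B3LYP-D3(BJ)/def2-SVP in the gas phase.

And the third level? From it the calculation gives a barrier of 64.5 kcal/mol in electronic energy above the minimum at the reactant end of the path at ωB97M-V/def2-TZVP//B3LYP-D3(BJ)/def2-SVP in the gas phase.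

Where does the product end of the path lie? At the geometry's own level the calculation gives a reaction energy of 31.1 kcal/mol in electronic energy between the minima at the two ends of the path at B3LYP-D3(BJ)/def2-SVP in the gas phase. The second level yields a reaction energy of 30.9 kcal/mol in electronic energy between the minima at the two ends of the path at M06-2X/def2-TZVP//B3LYP-D3(BJ)/def2-SVP in the gas phase. The third yields a reaction energy of 28.8 kcal/mol in electronic energy between the minima at the two ends of the path at ωB97M-V/def2-TZVP//B3LYP-D3(BJ)/def2-SVP in the gas phase.

How much does the barrier move when the level changes? By the calculation, going from B3LYP-D3(BJ)/def2-SVP to M06-2X/def2-TZVP//B3LYP-D3(BJ)/def2-SVP, in electronic energy in the gas phase, moves the barrier, counted from the minimum at the reactant end of the path, by 0.1 kcal/mol, which counts as about the same.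

And for the remaining level? By the calculation, going from B3LYP-D3(BJ)/def2-SVP to ωB97M-V/def2-TZVP//B3LYP-D3(BJ)/def2-SVP, in electronic energy in the gas phase, moves the barrier, counted from the minimum at the reactant end of the path, by 0.9 kcal/mol, which counts as about the same.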